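What bonds change, what does the transition state look like, and how high is the barrier in this step: `c1c(scc1-c1cnccc1)-c1cc(c[n:9]c1)N(C(C1CC1)=O)C.c1cc([CH2:5][Br:4])ccc1F>>c1[n+:9](cc(cc1N(C(C1CC1)=O)C)-c1scc(c1)-c1cccnc1)[CH2:5]c1ccc(F)cc1.[Br-:4]`?

In the substrate, N9 is the ring nitrogen of a pyridine ring, and both ring carbons bonded to it carry hydrogen. The amide nitrogen and the thiophene ring are attached to the two ring carbons meta to N9. The amide nitrogen bears a methyl group and a cyclopropanecarbonyl group, and the thiophene ring carries the second pyridine ring. In the fluorobenzyl bromide, C5 is a methylene carbon between Br4 and a benzene ring with fluorine in the para position. N9-C5 forms and C5-Br4 breaks. Two neutral reactants give a product with a formal positive charge on N9, plus bromide. The change drawn is an SN2 attack on an alkyl halide by a pyridine-type ring nitrogen.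

The forecaster reasoned that only the attraction within the forming ion pair would stabilise the charge separation. It thought the benzylic position would help, with the aromatic ring carrying some of the shifting charge. The forecaster judged bromide a good leaving group. The amide group was expected to lower the nucleophilicity of N9 slightly. The forecaster pictured a somewhat dissociative transition state, with C5-Br4 strongly stretched to build up ionic character. It expected N9-C5 to remain clearly longer than in the product.

The optimised structures on the two sides show a C5-Br4 distance of 1.96 Å at the reactant end of the path and N9-C5 at 1.48 Å in the path's last minimum. For the two reacting bonds, the calculation finds 1.93 Å for N9-C5 and 2.58 Å for C5-Br4 in the transition structure. The forecast of 2.08 Å for N9-C5 proved 0.15 Å too long. For the breaking bond, the forecast of 2.50 Å for C5-Br4 ended up 0.08 Å too short. The three reacting atoms are arranged with N9-C5-Br4 at 163° in the transition structure.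

GFN2-xTB supplied both the charges and the Wiberg bond orders. The two bonds come out as N9-C5 with a bond order of 0.37 at the saddle and C5-Br4 with a bond order of 0.44. Which partner gives up electrons? The substrate has given up charge at the transition state, and the fluorobenzyl bromide has taken up charge at the saddle point.

What remains is the height of the step. The energies and coordinates were obtained with a neural network potential named OrbMol v2. The zero is the complex of both partners, in gas-phase free energy (1 atm, 298 K, low modes treated after Grimme), if nothing else is said. The step has a 32.3 kcal/mol barrier. The blind forecast of 21.0 kcal/mol for the barrier proved 11.3 kcal/mol too low. The path began from one initial conformer. The potential imitates ωB97M-V in def2-TZVPD.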